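What do the molecules of this step look like, and which bonds change between them?

Read the groups on the reacting atoms off the drawing: `[H]/[N:2]=[CH:4]/C(O)[C:6](N)([OH:7])[C:1](=C)O>>C=[C:1](O)[CH:4](C(O)[C:6](N)=[O:7])[NH2:2]`. What is called its class here: steps of two public data sets, computed anew, whose bonds form, break and change in order between the same elements and in the same pattern as this one's.

The reactant is an open chain of carbons with a nitrogen at one end and a methylene group at the other. The nitrogen end is an imine: N2 carries one hydrogen and is double-bonded to C4, and C4 carries one hydrogen and the next carbon of the chain. That next carbon bears a hydroxyl group and a hydrogen, and it links C4 to C6. C6 has four single bonds: to that carbon, to an amino group, to the hydroxyl oxygen O7, and to C1. O7 carries H7. C1 is an enol carbon: it bears its own hydroxyl group and is double-bonded to the terminal methylene carbon. One carbon therefore separates C4 from C6, with N2 on C4 and O7 on C6.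

Now the changes. C6-C1 breaks and C4-C1 forms, so the enol unit passes from C6 to C4. O7-H7 breaks and N2-H7 forms, so H7 passes from oxygen to nitrogen. C6-O7 rises to a double bond, and C4-N2 drops to a single bond. At the saddle point the reacting atoms C1, C4, N2, H7, O7 and C6 form a ring of six atoms. In the product, C6 is the carbonyl carbon of a primary amide, and C4 bears the enol unit and an amino group.

Electronic energies in the gas phase, barriers from the minimum at the reactant end of the path; both levels on geometries from B3LYP-D3(BJ)/def2-SVP. From M06-2X/def2-TZVP to ωB97M-V/def2-TZVP this step's barrier goes from 57.0 kcal/mol to 56.4 kcal/mol: by -0.6 kcal/mol. For that change the class's median is -0.4 kcal/mol over 31 steps computed alike; eight of ten lie between -1.3 kcal/mol and +0.8 kcal/mol; this step lies inside that span. A small median move, -0.4 kcal/mol: what counts on a next step of this class computed alike is the allowance, 1.2 kcal/mol around the barrier at M06-2X/def2-TZVP with the median added: it held in eight of ten or more of these steps. For this step too the sum came within the allowance: 56.6 kcal/mol, 0.2 kcal/mol from its barrier at ωB97M-V/def2-TZVP; with nothing added the two barriers lie 0.6 kcal/mol apart; this step is itself among the 31 steps counted.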